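Groups on the reacting atoms first, read off this step as drawn: `C[N:4](O)[C:6](=O)C[C:8](N)=[O:1]>>C[N:4](O)[C:8]1(N)C[C:6](=O)[O:1]1`. Its class: steps of two public data sets, computed anew, in which bonds between the same elements form, break and change their order in the same pattern. The reactant is one open-chain molecule with two carbonyl carbons, C6 and C8, joined through a single methylene carbon. C6 carries a doubly bonded oxygen and N4, so that end is an amide whose nitrogen also bears a methyl group and a hydroxyl group. C8 carries O1 as its doubly bonded oxygen and an amino group with two hydrogens, so the other end is a primary amide. N4 has three neighbours: the methyl carbon, the hydroxyl oxygen and C6. O1 has one neighbour, C8. Every atom is drawn neutral.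

Now the changes. The N4-C6 bond breaks, and N4-C8 forms in the same step, which moves the substituted nitrogen from one carbonyl carbon to the other. C6-O1 forms, and C8-O1 drops to a single bond. The methyl, hydroxyl and amino groups and the methylene carbon keep all their bonds, and no hydrogen changes its place. At the saddle point the reacting atoms N4, C6, O1 and C8 form a ring of four atoms.

The product has a new four-membered ring as drawn, made of C8, the methylene carbon, C6 and O1. C8 now bears N4 and the amino group on top of its two ring bonds, with no doubly bonded oxygen left. C6 keeps its doubly bonded oxygen and bears O1 in place of N4, which makes the ring a cyclic ester.

On geometries from B3LYP-D3(BJ)/def2-SVP throughout: electronic energies in the gas phase, with barriers from the minimum at the reactant end of the path. 72.9 kcal/mol at M06-2X/def2-TZVP, 70.5 kcal/mol at ωB97M-V/def2-TZVP: this step's barrier moves by -2.4 kcal/mol between the two. Eight of ten of the 96 steps of its class computed alike show a move between -2.4 kcal/mol and +0.5 kcal/mol, with a median of -0.6 kcal/mol: this step lies at the lower edge of that span. What to allow for on a next step of this class computed alike: 1.8 kcal/mol around the barrier at M06-2X/def2-TZVP with the class's median added, as in eight of ten or more of these steps. On this step itself 72.9 kcal/mol with the median added gives 72.3 kcal/mol, 1.8 kcal/mol from the 70.5 kcal/mol at ωB97M-V/def2-TZVP: within that allowance; with nothing added the two barriers lie 2.4 kcal/mol apart; this step is itself among the 96 steps counted.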